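`CC(C[CH:1](C)C)[CH:6]=[O:5]`

At one end of the chain a tertiary carbon, C1, carries two methyl groups and its hydrogen H1; at the other end stands the aldehyde group, with C6 double-bonded to O5 and bearing its own hydrogen, and the carbon next to C6 bears a methyl group: `CC(C[CH:1](C)C)[CH:6]=[O:5]>>CC1C[C:1](C)(C)[CH:6]1[OH:5]`. Sorted by what happens to the bonds, this step stands with steps that start from one molecule, from two public data sets, recomputed alike, in which likewise a carbon-carbon bond forms, a hydrogen-oxygen bond forms, a carbon-hydrogen bond breaks and a carbon-oxygen double bond becomes a single bond. Membership goes by the changing bonds and by which of them share an atom, not by what else the molecule bears; the largest member has 10 non-hydrogen atoms.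

Notes to self on the drawing. The starting molecule is the open-chain aldehyde `C[CH:1](C)CC(C)[CH:6]=[O:5]`, and a single methylene group links C1 to the methyl-bearing carbon beside C6. It reacts alone, with no partner: one molecule in, one molecule out. Two bonds form and one breaks in this step. H1 leaves C1, so C1-H1 breaks and O5-H1 forms on the aldehyde oxygen. C1-C6 forms between the tertiary carbon and the aldehyde carbon, and C6-O5 drops to a single bond. At the saddle point the reacting atoms C1, H1, O5 and C6 form a ring of four atoms. The product `CC1C[C:1](C)(C)[CH:6]1[OH:5]` is a cyclobutanol, and its four-membered carbon ring is new. C1 is now a quaternary carbon with its two methyl groups, and C6 bears a hydroxyl group and keeps its hydrogen.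

Both barriers are electronic energies in the gas phase, counted from the minimum at the reactant end of the path, on geometries from B3LYP-D3(BJ)/def2-SVP. At B3LYP-D3(BJ)/def2-SVP this step's barrier is 86.3 kcal/mol, at ωB97M-V/def2-TZVP 85.6 kcal/mol: a move by -0.7 kcal/mol. For that change the class's median is -0.7 kcal/mol over 100 steps computed alike; eight of ten lie between -2.7 kcal/mol and +1.1 kcal/mol; this step lies inside that span. The class's median move, -0.7 kcal/mol, is smaller than the allowance, so it is the allowance that counts; for a next step of this class computed alike, add the class's median to its barrier at B3LYP-D3(BJ)/def2-SVP and allow 2.0 kcal/mol either way for the barrier at ωB97M-V/def2-TZVP: the sum lay that near in eight of ten or more of the steps counted. If nothing is added, this step's barrier at B3LYP-D3(BJ)/def2-SVP is 0.7 kcal/mol off the one at ωB97M-V/def2-TZVP; once the median is added the distance is 0.0 kcal/mol (the sum: 85.6 kcal/mol): within the allowance. This step is one of the 100 steps counted.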